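Groups at the reacting atoms, straight off the drawing of `c1ccc(O[C:9](=[CH2:2])[CH2:5][N:4]=[N+:1]=[N-:6])cc1>>c1ccc(O[C:9]([CH2:2][N:6]=[N+:1]=[N-:4])=[CH2:5])cc1`: C9 carries a phenoxy group, and it is the middle carbon of the three-carbon allyl unit C2, C9, C5. As drawn, from left to right, this step is a [3,3]-sigmatropic shift of an allylic azide (Winstein rearrangement). The molecules on the two sides of this step are the same, though atoms have changed places: the step is degenerate. Now the atoms one by one, for my own later use. In the reactant, C2 is a terminal methylene, double-bonded to C9 and carrying two hydrogens. C5 is a methylene singly bonded to C9, and it holds the azide through N4. The azide is a chain of three nitrogens, N4, N1, N6, drawn with two double bonds; N1 in the middle has the formal plus charge and N6 at the outer end has the formal minus charge. In this step N6-C2 forms and N4-C5 breaks. C9-C2 drops to a single bond, and C5-C9 rises to a double bond. In the product, C2 is the methylene that holds the azide, through N6, C5 is the terminal methylene of the alkene, and N4 is the outer nitrogen with the formal minus charge. Counted from the reactant at its lowest located minimum: electronic energies, gas phase, geometries from B3LYP-D3(BJ)/def2-SVP throughout. This step's barrier reads 27.3 kcal/mol at B3LYP-D3(BJ)/def2-SVP and 29.8 kcal/mol at ωB97M-V/def2-TZVP, a move by +2.5 kcal/mol. Over 141 steps of the class, computed alike, that change has a median of +2.3 kcal/mol; its middle eight tenths run from +1.5 kcal/mol to +3.1 kcal/mol: this step lies inside that span. For a next step computed alike expect the barrier at ωB97M-V/def2-TZVP within 0.8 kcal/mol of its barrier at B3LYP-D3(BJ)/def2-SVP plus the class's median: of the steps counted, eight of ten or more bear that out. If nothing is added, this step's barrier at B3LYP-D3(BJ)/def2-SVP is 2.5 kcal/mol off the one at ωB97M-V/def2-TZVP; the sum with the median, 29.6 kcal/mol, is 0.2 kcal/mol off, within the allowance. This step belongs to the 141 steps counted.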